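Let us begin at the drawing and ask what sits on the reacting atoms: `[CH:7]#[CH:5].C1CC([S:4][OH:6])C1>>C1CC([S@:4]([CH:5]=[CH2:7])=[O:6])C1`. What does S4 carry on the left? You see the cyclobutyl group on one side and O6 on the other, and O6 in turn carries H6. What about the alkyne? C5 and C7 are joined by a triple bond, and each holds one hydrogen and nothing else. Now look at the right-hand side. S4 carries the cyclobutyl group, O6 and C5, and C7 holds the former H6 beside its own hydrogen. Which bonds must change, then? C7-H6 and C5-S4 form, and O6-H6 breaks. C7-C5 is drawn triple on the left and double on the right, and S4-O6 is drawn single on the left and double on the right. The step drawn here, read from left to right, is a syn addition of a sulfenic acid to an alkyne over five centres, giving the vinyl sulfoxide.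

The saddle point and the minima on both sides were optimised at B3LYP-D3(BJ)/def2-SVP, and each further level you meet here is a single point on those structures. So what is open? How high does the saddle point stand above the separated molecules, and how much energy separates the two sides of the step? By how much does each answer differ from level to level?

Energies are given in electronic energy at B3LYP-D3(BJ)/def2-SVP in the gas phase and a barrier is counted from the separated molecules, unless something else is named. Take the geometry's own level to begin with, where the calculation arrives at a barrier that comes to 7.5 kcal/mol in electronic energy above the separated molecules at B3LYP-D3(BJ)/def2-SVP in the gas phase. For the step as a whole you have a -29.4 kcal/mol reaction energy in electronic energy between the separate, relaxed molecules of the two sides at B3LYP-D3(BJ)/def2-SVP in the gas phase.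

Now for the next single point. What does it give? You get a barrier that comes to 11.8 kcal/mol in electronic energy above the separated molecules at ωB97X-D/def2-SVP//B3LYP-D3(BJ)/def2-SVP in the gas phase. Across the whole step it comes to a -28.5 kcal/mol reaction energy in electronic energy between the separate, relaxed molecules of the two sides at ωB97X-D/def2-SVP//B3LYP-D3(BJ)/def2-SVP in the gas phase. How large is the shift? With B3LYP-D3(BJ)/def2-SVP as the reference, ωB97X-D/def2-SVP//B3LYP-D3(BJ)/def2-SVP gives a barrier, counted from the separated molecules, that is 4.3 kcal/mol higher, in electronic energy in the gas phase.

One single point remains, on those same structures. Here you read a barrier that comes to 13.2 kcal/mol in electronic energy above the separated molecules at ωB97M-V/def2-TZVP//B3LYP-D3(BJ)/def2-SVP in the gas phase. For the two sides of the step the entry is a -33.0 kcal/mol reaction energy in electronic energy between the separate, relaxed molecules of the two sides at ωB97M-V/def2-TZVP//B3LYP-D3(BJ)/def2-SVP in the gas phase. And the shift? With B3LYP-D3(BJ)/def2-SVP as the reference, ωB97M-V/def2-TZVP//B3LYP-D3(BJ)/def2-SVP gives a barrier, counted from the separated molecules, that is 5.7 kcal/mol higher, in electronic energy in the gas phase.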